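Two bonds have to be made in `CC[N:7]=[N+:4]=[N-:3].CCC[C:8]#[C:6]C>>CCC[c:8]1[n:3][n:4][n:7](CC)[c:6]1C`: N7-C6 and N3-C8. As drawn, from left to right, this step is a 1,3-dipolar cycloaddition of an azide to an alkyne. I read the drawing once more. No drawn bond has to break outright. N7 carries the ethyl group, C6 the methyl group and C8 the propyl group. N4 stands between N7 and N3. C6-C8 is the triple bond of `C[C:6]#[C:8]CCC`, and it ends up as a ring bond in `CCC[c:8]1[n:3][n:4][n:7](CC)[c:6]1C`. So the ring of the product holds five atoms: N3, N4, N7, C6 and C8.

Now the saddle point. In the calculation, it and the minima on both sides were optimised at B3LYP-D3(BJ)/def2-SVP, and at the saddle point the reacting atoms form a ring of five atoms. Every other level is a single point on those same structures. That leaves me with three questions. What does each of the other levels do to the barrier? How high is the barrier at each one? And what does the reaction energy come to at each?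

What follows is electronic energy at B3LYP-D3(BJ)/def2-SVP in the gas phase, with each barrier counted from the separated molecules, wherever nothing else is named.

I take the levels by name, one basis set after another, then one functional after another. I start with the shifts, and I commit to each one as it comes. Set against B3LYP-D3(BJ)/def2-SVP, B3LYP/def2-SVP//B3LYP-D3(BJ)/def2-SVP raises the barrier, counted from the separated molecules, by 6.9 kcal/mol; both barriers are in electronic energy in the gas phase. Now I change the basis set. Set against B3LYP-D3(BJ)/def2-SVP, B3LYP/6-31G(d)//B3LYP-D3(BJ)/def2-SVP raises the barrier, counted from the separated molecules, by 6.0 kcal/mol (this shift includes the effect of dropping the dispersion correction); both barriers are in electronic energy in the gas phase. Next comes a new name, with a new basis set as well. Set against B3LYP-D3(BJ)/def2-SVP, M06-2X/def2-TZVP//B3LYP-D3(BJ)/def2-SVP raises the barrier, counted from the separated molecules, by 8.5 kcal/mol; both barriers are in electronic energy in the gas phase. One name remains. Set against B3LYP-D3(BJ)/def2-SVP, PBE0-D3(BJ)/def2-TZVP//B3LYP-D3(BJ)/def2-SVP raises the barrier, counted from the separated molecules, by 3.4 kcal/mol; both barriers are in electronic energy in the gas phase.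

With the shifts settled, I turn to the barriers themselves, in the same order. My starting point is a barrier that comes to 15.4 kcal/mol above the separated molecules, in electronic energy at B3LYP-D3(BJ)/def2-SVP in the gas phase. Then I write down a barrier that comes to 22.3 kcal/mol above the separated molecules, in electronic energy at B3LYP/def2-SVP//B3LYP-D3(BJ)/def2-SVP in the gas phase. Beside it goes a barrier that comes to 21.4 kcal/mol above the separated molecules, in electronic energy at B3LYP/6-31G(d)//B3LYP-D3(BJ)/def2-SVP in the gas phase. The next entry is a barrier that comes to 23.9 kcal/mol above the separated molecules, in electronic energy at M06-2X/def2-TZVP//B3LYP-D3(BJ)/def2-SVP in the gas phase. My list of barriers closes with a barrier that comes to 18.8 kcal/mol above the separated molecules, in electronic energy at PBE0-D3(BJ)/def2-TZVP//B3LYP-D3(BJ)/def2-SVP in the gas phase.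

Now the third question, about the two ends of the step. I begin with a reaction energy that comes to -73.5 kcal/mol between the separate, relaxed molecules of the two sides, in electronic energy at B3LYP-D3(BJ)/def2-SVP in the gas phase. Then I note a reaction energy that comes to -66.0 kcal/mol between the separate, relaxed molecules of the two sides, in electronic energy at B3LYP/def2-SVP//B3LYP-D3(BJ)/def2-SVP in the gas phase. Beside it goes a reaction energy that comes to -66.7 kcal/mol between the separate, relaxed molecules of the two sides, in electronic energy at B3LYP/6-31G(d)//B3LYP-D3(BJ)/def2-SVP in the gas phase. The next entry is a reaction energy that comes to -69.9 kcal/mol between the separate, relaxed molecules of the two sides, in electronic energy at M06-2X/def2-TZVP//B3LYP-D3(BJ)/def2-SVP in the gas phase. I finish with a reaction energy that comes to -75.9 kcal/mol between the separate, relaxed molecules of the two sides, in electronic energy at PBE0-D3(BJ)/def2-TZVP//B3LYP-D3(BJ)/def2-SVP in the gas phase.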